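What could the forecaster see? It had the structures, the bonds that change, the level and the medium. It had no number of the calculation. The reaction as drawn is `[c:5]1(C(=O)O)ccc[c:9]([cH:8]1)N1C[C@@H](NC(c2sc(nc2C)-c2ccccc2)=O)CCC1.[CH3:4]>>C1[C@@H](CN(CC1)[C:9]1[C@H:8]([C:5](C(=O)O)=CC=C1)[CH3:4])NC(=O)c1sc(nc1C)-c1ccccc1`. The drawing shows an addition of a small carbon radical to a ring carbon of a six-membered aromatic ring. Reading the drawn structures, C4 forms a new bond to C8. C8 stands in the ring between C9, which carries the nitrogen of the saturated ring, and C5, which carries the carboxylic acid group. In the drawn product C9-C8 and C5-C8 each drop to a single bond.

What has to be known to estimate a barrier from this? The forecaster reasoned that the methyl radical was small and fairly nucleophilic. It reasoned that attack at C8 would place the unpaired spin on C9 and C5 and on the carbon para to C8. The forecaster argued that the spin could spread into the carbonyl of the acid group and onto the lone pair of the amino nitrogen. It expected the adduct to gain from both sides, but only part of that should be felt at the saddle point. The acid group should also lower the ring's acceptor orbital, which would suit a mildly nucleophilic radical. The two flanking groups should exact only a small penalty. The forecaster concluded that the barrier should lie a little below that of plain benzene.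

And the new bond at the transition state? The forecaster expected an early picture, with the forming bond typical of methyl addition to arenes. It judged that the substituents might stretch that bond slightly beyond the usual value.

Before any energy can be weighed, its definition has to be fixed. Energies are gas-phase electronic energy, counted from the separated molecules. Both energies and geometries rest on OrbMol v2 (a neural network potential).

So how high is the climb? The calculation arrives at a barrier of 4.1 kcal/mol. The blind forecast of 7.0 kcal/mol for the barrier lies 2.9 kcal/mol over the calculated value. The barrier rests on one starting conformer.

And what does the whole step amount to in energy? The molecules on the two sides show a reaction energy that comes to -26.4 kcal/mol between the isolated, relaxed molecules of the two sides.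

Next come the distances, and the ring needs a baseline. The substrate has a C9-C8 length of 1.40 Å at the reactant end, with C5-C8 of length 1.38 Å at the start of the path. The other side of the step has a C9-C8 length of 1.51 Å at the path's end, C5-C8 measuring 1.50 Å at the product end and C8-C4 measuring 1.55 Å at the end of the path.

Which leaves the picture between them. The ring there shows C9-C8 at 1.42 Å at the transition state and C5-C8 measuring 1.40 Å in the transition structure. For the new bond the optimised structure has a C8-C4 length of 2.27 Å in the transition structure. The forecast of 2.30 Å for C8-C4 is 0.03 Å longer than the calculated value. The potential approximates ωB97M-V in def2-TZVPD. The energy of the separated reactants was raised by four tenths of a kcal/mol, a shift fitted to DFT on similar steps.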